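`C/[CH:3]=[C:9](\O)[N:2](N)[C:7]#N`

The forecaster thought first of a cyano group changing its seat. It reasoned that the group should shift in one act over the three-atom unit of N2, C9 and C3, and that the cyano carbon C7 would bridge the two outer atoms at the transition state.

What do the drawn structures say for themselves? The reactant is `C/[CH:3]=[C:9](\O)[N:2](N)[C:7]#N` and the product is `C[C@H:3]([C:7]#N)/[C:9](O)=[N:2]/N`. In the reactant C7 is bonded to N2. In the product it is bonded to C3. Between the two pictures N2-C7 breaks and C3-C7 forms. C3-C9 drops to a single bond, and C9-N2 rises to a double bond. The four reacting atoms N2, C7, C3 and C9 form a ring of four at the saddle point.

What did the forecaster think would help the shift? The forecaster reasoned that the lone pair on N2 and the hydroxyl group on C9 should make C3 nucleophilic. It reasoned that C3 could then attack C7 while N2 would let it go.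

How high a barrier was expected? The forecaster argued that a bridging carbon would have to stay about equally distant from two atoms that lie close to each other. It reasoned that such an awkward arrangement should cost energy, and that the barrier would reflect it.

Where was the transition state expected to lie? The forecaster pictured the migrating group as shared almost evenly between N2 and C3. It expected both changing bonds to be stretched to about the same length, with the forming one the longer of the two. The forecaster concluded that the transition state should be central.

What does the geometry of the saddle point look like? The calculation gives N2-C7 at 1.49 Å and C3-C7 at 1.92 Å at the transition state.

How far has each bond changed there? A word on the measures comes before the answer: bond orders are Wiberg bond orders in the IAO basis and charges are IAO charges, at B3LYP-D3(BJ)/def2-SVP on the data set's geometries. The calculation finds N2-C7 with a bond order of 0.84 at the transition state and C3-C7 with a bond order of 0.49. On the shares of change: N2-C7 stands at 23% of its change in bond order, and C3-C7 stands at 47% of its change in bond order. On the two compared: C3-C7 is further along than N2-C7 at the transition state. On the mean of both: on average the two forming and breaking bonds stand at 35% of their change in bond order at the transition state.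

What of the two bonds of the framework? The calculation gives C3-C9 with a bond order of 1.16 and C9-N2 with a bond order of 1.37.

Where does the charge sit? The calculation puts 0.12 e on C7, -0.26 e on C3 and -0.07 e on N2.

Now the energies, and a convention for them: unless something else is named, an energy here is an electronic energy at B3LYP-D3/TZVP in the gas phase, and a barrier is counted from the reactant as the data set optimised it on its own. Bond orders and charges are ours, at B3LYP-D3(BJ)/def2-SVP on the geometries of the RGD1 data set; the energies are that set's own, at B3LYP-D3/TZVP; the set assigned the saddle point to this reaction with a trained classifier, and it reports no path followed from it at a DFT level. The data set lists this step in the opposite direction: the side told here as the reactant is the one that it lists as the product, and the barrier told here is counted from the data set's own energies of the saddle point and of that side.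

How high is the climb? The calculation gives a 42.0 kcal/mol barrier in electronic energy at B3LYP-D3/TZVP in the gas phase (above the reactant as the data set optimised it on its own).

What does the step yield? The calculation gives a -22.7 kcal/mol reaction energy in electronic energy at B3LYP-D3/TZVP in the gas phase (between the molecules of the two sides, each as the data set optimised it on its own).

And the way back? The calculation gives a reverse barrier in electronic energy at B3LYP-D3/TZVP in the gas phase (above the product as the data set optimised it on its own) that comes to 64.7 kcal/mol.

There remain the verdicts, item by item. On the barrier: the blind forecast of 32.0 kcal/mol for the barrier in electronic energy at B3LYP-D3/TZVP in the gas phase (above the reactant as the data set optimised it on its own) came out 10.0 kcal/mol too low.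

On the breaking bond: the blind forecast of 2.00 Å for N2-C7 at the transition state came out 0.51 Å too long.

On the forming bond: the forecast of 2.15 Å for C3-C7 came out 0.23 Å too long.

On the place of the saddle point: the blind forecast that the transition state would be central does not hold: the transition state is early.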